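What sits at the reacting atoms of `C[O:1][CH:6](C)/[C:7](C)=[C:9](\C)N>>C[O:1][C:9](C)(N)/[C:7](C)=[CH:6]\C`? C6 bears a methoxy group through its oxygen O1, along with a methyl group and a hydrogen. Next to it stands C7, which carries a methyl group and is doubly bonded to C9, and C9 bears a methyl group and an amino group.

The class of this step gathers steps that start from one molecule, drawn from two public data sets and recomputed at one level, in each of which, as here, a carbon-oxygen bond forms, a carbon-oxygen bond breaks, a carbon-carbon single bond becomes a double bond and a carbon-carbon double bond becomes a single bond. Membership goes by the changing bonds and by which of them share an atom, not by what else the molecule bears; the largest member has 10 non-hydrogen atoms.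

What kind of molecule starts the step? It is one neutral open-chain molecule, an ether and an amine at once. The amino nitrogen stands directly on the double bond, and the ether oxygen stands one carbon away from that bond, on C6.

Which bonds change? The C6-O1 bond breaks and the C9-O1 bond forms. C7-C9 drops to a single bond, and C6-C7 rises to a double bond.

Which atoms take part in the ring? At the saddle point O1, C6, C7 and C9 form a ring of four atoms.

What is new in the product? The amino nitrogen and the methoxy oxygen now share C9, and C6 bears a hydrogen and a methyl group at the new double bond to C7.

The two barriers are taken from the minimum at the reactant end of the path; one level serves throughout, B3LYP-D3(BJ)/def2-SVP in the gas phase, for geometries and harmonic frequencies too; in this class one molecule passes through the saddle point. Vibrations keep half a quantum each even at absolute zero: the zero-point energy; its change on the way to the saddle point goes into the barrier. With zero-point energy the barrier of this step reads 48.8 kcal/mol, in electronic energy 51.7 kcal/mol: they differ by the correction, -2.9 kcal/mol. -2.5 kcal/mol is the median correction over 284 of the class's steps, and -3.2 kcal/mol to -1.6 kcal/mol holds four in five of them; the step told here lies inside that range. On a further step of the class take 2.5 kcal/mol off the electronic barrier and keep a margin of 0.9 kcal/mol: that held in at least four of five counted steps. What the median correction gives here, 49.2 kcal/mol, misses the computed 48.8 kcal/mol by 0.4 kcal/mol: inside the margin.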